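The forecaster could see the drawing of this step, the bonds that change, the level and the medium; it could not see a single number from the calculation, whether energy, distance or bond order. That is about where a synthetic chemist stands with a new substrate drawn on a notepad. The reaction as drawn is `C/[N:9]=[CH:5]/[C:1](OC(F)(F)F)=[CH:7]\[O:6][SiH:3](C)C>>C[N:9](/[CH:5]=[C:1](/OC(F)(F)F)[CH:7]=[O:6])[SiH:3](C)C`.

As drawn, from left to right, this step is a 1,5-shift of a silyl group from oxygen to nitrogen.

On the left, silicon is bonded to O6 and carries two methyl groups and one hydrogen. O6 is joined to C7, and C7 is double-bonded to C1. C1 carries the trifluoromethoxy group and is joined to C5, and C5 is double-bonded to N9, which bears a methyl group. On the right, the same silicon group is bonded to N9. N9-Si3 forms and O6-Si3 breaks. The carbon chain stays intact, but its double bonds move: C7-O6 rises to a double bond, C5-C1 rises to a double bond, N9-C5 drops to a single bond and C1-C7 drops to a single bond. So O6 ends as a carbonyl oxygen on C7, and N9 ends with three single bonds: to its methyl group, to C5 and to silicon.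

From these structures the forecaster pictured a cyclic arrangement in which silicon would be attached to O6 and N9 at once. The forecaster reasoned that silicon would bind oxygen considerably more strongly than nitrogen. It thought that the reactant would gain extra stabilisation from its conjugated silyl enol ether. The forecaster concluded that the step would be uphill, with the product lying above the reactant. The forecaster inferred that the transition state would be late and would resemble the product. In that picture the forming N9-Si3 bond should be fairly short already, and the breaking O6-Si3 bond should be noticeably stretched. The forecaster guessed a barrier from what it thought silyl migrations of this sort would need.

Now the calculation, beginning with the geometry. The optimised transition state has a single imaginary frequency of 125i cm-1. Take the oxygen side of silicon: the path begins with an O6-Si3 distance of 1.72 Å at the reactant end of the path and comes to an O6-Si3 distance of 1.90 Å at the transition state. The forecast of 2.00 Å for O6-Si3 was 0.10 Å too long, which counts as a hit. On the nitrogen side, the calculation has an N9-Si3 distance of 2.06 Å. The forecast of 2.08 Å for N9-Si3 was 0.02 Å too long, which counts as a hit. That contact ends up as an N9-Si3 distance of 1.83 Å at the product end of the path. In the motion that carries silicon across, of the stretching of the two forming and breaking bonds in the imaginary mode, N9-Si3 makes up 57%, and of the stretching of the two forming and breaking bonds in the imaginary mode, O6-Si3 makes up 43%.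

Next comes the bonding itself. By bond order is meant the Wiberg bond order in the IAO basis, by charge the IAO charge, at B3LYP-D3(BJ)/def2-SVP. Silicon's two links at the transition state stand at an N9-Si3 bond order of 0.49 at the transition state and an O6-Si3 bond order of 0.46. The carbon chain between the two heteroatoms has its own bonds in motion. Toward the nitrogen end, the structure has an N9-C5 bond order of 1.62 and a C5-C1 bond order of 1.24. Toward the oxygen end, it has a C1-C7 bond order of 1.44 and a C7-O6 bond order of 1.36.

For the charges, silicon starts with 1.15 e on Si3 at the reactant end of the path and then has 1.08 e on Si3 at the transition state. O6 has -0.53 e on O6 at the reactant end of the path and then -0.48 e on O6 at the transition state. N9 has -0.27 e on N9 at the reactant end of the path and then -0.26 e on N9 at the transition state.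

How far have the two silicon bonds come? N9-Si3 has covered 63% of the way to its product bond order, and O6-Si3 has covered 37% of the way to its product bond order. On average the two forming and breaking bonds stand at 50% of their change in bond order. The blind forecast that the transition state would be late does not hold: the transition state is central.

What remains is the energy. The level is ωB97M-V/def2-TZVP//B3LYP-D3(BJ)/def2-SVP in the gas phase and the energies are given in electronic energy, unless something else is named; a barrier is counted from the minimum at the reactant end of the path. How much does the shift cost from end to end? The calculation finds a reaction energy of 0.6 kcal/mol in electronic energy between the minima at the two ends of the path at ωB97M-V/def2-TZVP//B3LYP-D3(BJ)/def2-SVP in the gas phase. The climb to the transition state comes out as a barrier of 5.6 kcal/mol in electronic energy above the minimum at the reactant end of the path at ωB97M-V/def2-TZVP//B3LYP-D3(BJ)/def2-SVP in the gas phase. The blind forecast of 24.0 kcal/mol for the barrier in electronic energy above the minimum at the reactant end of the path at ωB97M-V/def2-TZVP//B3LYP-D3(BJ)/def2-SVP in the gas phase was 18.4 kcal/mol too high.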